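The reaction as drawn, `COC[C:7]1=[C:9](Cl)[C:1](=[O:10])[C:2](=[O:8])[O:5]1>>COC[C:7]([C:9](Cl)=[C:1]=[O:10])=[O:5].[C-:2]#[O+:8]`, starts from a five-membered ring that carries a methoxymethyl group on C7 and a chlorine atom on C9. As drawn, from left to right, this step is a loss of carbon monoxide from a furan-2,3-dione to an alpha-oxoketene. The ring is made up of O5, C7, C9, C1 and C2. C1 bears the carbonyl oxygen O10 and C2 bears the carbonyl oxygen O8, which places the two carbonyl carbons side by side. O5 links C2 to C7, and C7 is joined to C9 by the ring's carbon-carbon double bond. Two bonds break: O5-C2 and C2-C1. Carbon C2 leaves with O8 as `[C-:2]#[O+:8]`, and C2-O8 rises to a triple bond, with formal charges of minus on C2 and plus on O8. The other product is the open chain `COC[C:7]([C:9](Cl)=[C:1]=[O:10])=[O:5]`. In it, O5-C7 rises to a double bond, which makes C7 a ketone carbon. C9-C7 drops to a single bond, and C1-C9 rises to a double bond. C1 is the central carbon of the ketene unit, bonded to C9 and O10.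

A barrier is counted from the reactant at its lowest located minimum; the structures are the gas-phase ones throughout, and a solvent model is laid on them in single-point calculations; every barrier here is an electronic energy at B3LYP-D3(BJ)/def2-SVP. This step's barrier stands at 28.7 kcal/mol in the gas phase and at 30.2 kcal/mol in a conductor-like polarizable continuum model of toluene: the change of medium shifts the barrier by +1.5 kcal/mol. Among the steps counted for the class, 368 in all, the same change of medium shifts the barrier by +1.7 kcal/mol in the median, and by +0.9 kcal/mol to +2.0 kcal/mol in eight of ten; this step, itself counted, lies within that span. For a further step that belongs to this class, the barrier in the gas phase plus 1.7 kcal/mol serves as the estimate of the one in the conductor-like model of toluene, in most cases within 0.8 kcal/mol (so far does the span reach from its median); the margin is on the shift alone, not on how true the continuum model is. This step's barrier by the rule is 28.7 kcal/mol plus 1.7 kcal/mol, which is 30.4 kcal/mol, beside 30.2 kcal/mol computed in the conductor-like model of toluene; the two lie 0.2 kcal/mol apart, inside the margin; had nothing been added, 1.5 kcal/mol would lie between the two.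

How often such an estimate holds was counted on some computed cases of the class; for further cases it may hold less often.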